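The bonds to make and break in `N#Cc1cccc([C:8]2=[CH:2][CH2:3][C:4](=O)[O:6][CH2:7]2)c1>>N#Cc1cccc([C:8]([CH:2]=[CH2:3])=[CH2:7])c1.O=[C:4]=[O:6]` are named by their labels: C3-C4 and C7-O6 break, C3-C2, C8-C7 and O6-C4 each rise to a double bond, and C2-C8 drops to a single bond. As drawn, from left to right, this step is a retro-hetero-Diels-Alder loss of carbon dioxide from a 3,6-dihydro-2-pyranone to a diene. The reactant `N#Cc1cccc([C:8]2=[CH:2][CH2:3][C:4](=O)[O:6][CH2:7]2)c1` holds a six-membered ring of five carbons and one oxygen, which reads round as C8, C2, C3, C4, O6, C7 and back to C8. C4 is the carbonyl carbon of a cyclic ester: it bears a doubly bonded oxygen that has no label, and a single bond to the ring oxygen O6. O6 links C4 to C7, a methylene carbon. C3, the other methylene carbon of the ring, stands between C4 and C2. C2 carries one hydrogen and is joined to C8 by the one carbon-carbon double bond of the ring. C8 has no hydrogen. It bears a benzene ring, and that benzene ring has a cyano group meta to C8. As drawn, the benzene ring and the cyano group stay untouched. Of the two bonds that break, C3-C4 lies on one side of the ester carbon and C7-O6 on one side of the ester oxygen. C4 leaves with both its oxygens as `O=C=O`. The six-membered ring is gone, and what remains is the open chain `[CH2:3]=[CH:2][C:8](=[CH2:7])c1cccc(C#N)c1`, new in its two carbon-carbon double bonds: C3 and C7 are now methylene ends, C2 still bears its hydrogen, and C8 still bears the cyanophenyl group.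
Both barriers are electronic energies in the gas phase, counted from the reactant at its lowest located minimum, on geometries from B3LYP-D3(BJ)/def2-SVP. The barrier of this step: 47.9 kcal/mol at M06-2X/def2-TZVP; 46.4 kcal/mol at ωB97M-V/def2-TZVP; the move, -1.5 kcal/mol. Of its class 476 steps are computed alike: for them that move has a median of -1.4 kcal/mol, and eight of ten lie between -1.8 kcal/mol and -0.9 kcal/mol: this step lies inside that span. Add the class's median to a barrier at M06-2X/def2-TZVP: in eight of ten or more of these steps the sum lay within 0.5 kcal/mol of the barrier at ωB97M-V/def2-TZVP; on a next step of the class allow for as much. For this step the sum is 46.5 kcal/mol and the barrier at ωB97M-V/def2-TZVP 46.4 kcal/mol: 0.1 kcal/mol apart, within the allowance.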